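A: Start with the structure as drawn, `COc1ccc([C:5]2=[CH:4][C@H:1]3O[C@@H:3]2[CH:6]=[CH:7]3)cc1`. The para-methoxyphenyl group sits on C5, and C5 is double-bonded to C4, which carries one hydrogen. C4 is joined to the bridgehead C1, and C5 to the bridgehead C3. Both bridgeheads carry the oxygen bridge. The other bridge is the double bond between C6 and C7, with only hydrogens on it; C6 is joined to C3 and C7 to C1.

B: So the aryl group stands on one alkene bridge, next to C3. What can leave?

A: Either alkene bridge can, with the oxygen staying in a furan ring. On path 2, C1-C4 and C3-C5 break: `COc1ccc([C:5]2=[CH:4][C@H:1]3O[C@@H:3]2[CH:6]=[CH:7]3)cc1>>COc1ccc([C:5]#[CH:4])cc1.o1[cH:1][cH:7][cH:6][cH:3]1`. The C4-C5 unit departs as the arylalkyne `C#Cc1ccc(OC)cc1`, and the rest becomes furan, `[cH:6]1[cH:7][cH:1]o[cH:3]1`. On path 1, C1-C7 and C3-C6 break: `COc1ccc([C:5]2=[CH:4][C@@H:1]3O[C@H:3]2[CH:6]=[CH:7]3)cc1>>COc1ccc(-[c:5]2[cH:4][cH:1]o[cH:3]2)cc1.[CH:7]#[CH:6]`. Here C6 and C7 depart as acetylene, `C#C`, and the aryl group ends up on the furan ring of `COc1ccc(-[c:5]2[cH:4][cH:1]o[cH:3]2)cc1`, at C5. The reactants drawn for the two paths are mirror images, but either enantiomer can take either path.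

B: Does the aryl group touch the bonds that break?

A: On path 2 it stands on C5, one end of the breaking C3-C5 bond. On path 1 it stands on neither end of C1-C7 or C3-C6.

B: What would one forecast from that alone?

A: The forecaster reasoned that the aryl group on C5 would help path 2. It expected the unsaturation developing at C5 to spread into the methoxyphenyl ring as C3-C5 stretched. The forming triple bond should be conjugated with that ring from the outset. On path 1 the aryl group would offer no help to the bonds being cleaved, and acetylene would leave unconjugated. Conjugation with the new furan ring was expected to come late and to be weaker. The forecaster expected that path 2 would have the lower barrier. Energies are given in electronic energy at ωB97M-V/def2-TZVP//B3LYP-D3(BJ)/def2-SVP in the gas phase, unless something else is named, and a barrier is counted from the reactant at its lowest located minimum. The blind forecast that path 2 would have the lower barrier does not hold: the barrier in electronic energy above the reactant at its lowest located minimum at ωB97M-V/def2-TZVP//B3LYP-D3(BJ)/def2-SVP in the gas phase on path 1, 42.0 kcal/mol, and that on path 2, 41.6 kcal/mol, are about the same.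

B: What do the two transition states look like?

A: The bond orders are of Wiberg's kind, in the IAO basis and the charges are IAO charges, at B3LYP-D3(BJ)/def2-SVP. C1-C4 at the transition state of path 2, 2.04 Å, is shorter than C3-C5, 2.27 Å. On the other fork, C3-C6 at the transition state of path 1, 2.10 Å, is shorter than C1-C7, 2.23 Å.

B: How far have the bonds come?

A: The transition state is central in both paths.

B: And the two barriers side by side?

A: The barrier in electronic energy above the reactant at its lowest located minimum at ωB97M-V/def2-TZVP//B3LYP-D3(BJ)/def2-SVP in the gas phase of path 2 and that of path 1 lie 0.4 kcal/mol apart, which counts as about the same. Path 2 and path 1 lie too close to name a winner.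

B: Where do the charges sit?

A: The two paths are about the same in the charge on C1 and the charge on C3, all at the transition state. At the departing carbons of the arylalkyne the calculation has -0.06 e on C5 at the transition state of path 2 and -0.23 e on C4. The departing carbons of acetylene carry -0.21 e on C6 at the transition state of path 1 and -0.23 e on C7.

B: What about the products, once they have separated?

A: The reaction energy in electronic energy between the separate, relaxed molecules of the two sides at ωB97M-V/def2-TZVP//B3LYP-D3(BJ)/def2-SVP in the gas phase on path 2, 13.6 kcal/mol, is lower than that on path 1, 16.7 kcal/mol.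

B: And the barriers from the geometry calculation?

A: The barrier in electronic energy above the reactant at its lowest located minimum at B3LYP-D3(BJ)/def2-SVP in the gas phase on path 1, 37.4 kcal/mol, is higher than that on path 2, 35.9 kcal/mol.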